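`CC(=O)c1ccc([C:1]#[N+:10][N-:4][CH:7]=[C:2](C)[CH3:5])cc1`

Notes to self on this one. H5-C1 has to be made and H5-C5 has to be broken in this reaction: `CC(=O)c1ccc([C:1]#[N+:10][N-:4][CH:7]=[C:2](C)[CH3:5])cc1>>CC(=O)c1ccc(/[CH:1]=[N:10]/[N:4]=[CH:7]\[C:2](C)=[CH2:5])cc1`. As drawn, from left to right, this step is a [1,6] shift of hydrogen from a methyl group, cis to the dipole on the far carbon of the vinyl group, to the nitrile carbon of an N-vinyl nitrile imine, giving an azine. This shift is one of two rival steps of this nitrile imine, and this calculation does not show it to beat the other, ring closure to a 4H-pyrazole. Start with the reactant. C1 is the nitrile carbon, triple-bonded to N10, and its one other neighbour is a benzene ring with an acetyl group para to C1. N10 bears the formal plus charge and N4 the formal minus charge. N4 is single-bonded to N10 and to C7. C7 bears one hydrogen and is double-bonded to C2. C2 carries two methyl groups; C5 is the carbon of one of them, and H5 is one of its three hydrogens. Counting along the chain from C5 through C2, C7, N4 and N10 to C1 gives six atoms. Now the product. C1 carries the former H5 and the benzene ring, and N10-C1 is drawn as a double bond. C7-N4 rises to a double bond. C2-C7 drops to a single bond. C5-C2 rises to a double bond, and C5 becomes a methylene end with two hydrogens. The formal charges on N10 and N4 are gone. The chain now reads as three double bonds separated by single bonds, and C2 has one methyl group. Barriers are heights above the reactant at its lowest located minimum; all barriers rest on electronic energies from B3LYP-D3(BJ)/def2-SVP; no structure was relaxed in a solvent model: each such model acts on the gas-phase geometries as they are. This step's barrier stands at 26.1 kcal/mol in the gas phase and at 25.8 kcal/mol in a conductor-like polarizable continuum model of toluene, and the shift is -0.3 kcal/mol. Among the steps counted for the class, 99 in all, a median shift of -0.3 kcal/mol is found, and a span of -0.5 kcal/mol to -0.1 kcal/mol for eight of ten; this step belongs to those counted and lies within that span. Turning to a further step of this class, its barrier in the gas phase less 0.3 kcal/mol stands for the one in the conductor-like model of toluene; the margin on that is 0.2 kcal/mol, the farthest that the span runs from its median; the margin is as wide as the shift scatters in the class and says nothing of a model's accuracy; the margin of this class is larger than half of its median shift (0.2 kcal/mol against 0.3 kcal/mol): in eight of ten counted steps the barrier shifts the same way, by -0.5 kcal/mol at one end and -0.1 kcal/mol at the other, so the class gives the direction and not the size. Put to this step, the rule gives 26.1 kcal/mol less 0.3 kcal/mol, or 25.8 kcal/mol: to the tenth the barrier computed in the conductor-like model of toluene; had nothing been taken off, 0.3 kcal/mol would lie between the two.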